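The bonds to be made and broken stand in the reaction as drawn, `CO[B:9](OC)[C@@H:3]1[CH:1]=[CH:6][C:7](C(C)C)=[CH:2]1>>CO[B:9](OC)[C@H:1]1[CH:3]=[CH:2][C:7](C(C)C)=[CH:6]1`: B9-C1 forms and B9-C3 breaks. As drawn, from left to right, this step is a [1,5]-sigmatropic shift of a boryl group around a cyclopentadiene ring. The two sides of this step are mirror images of one molecule, which a drawing without stereo marks does not show: the step is degenerate. The reactant is a cyclopentadiene, a five-membered carbon ring that carries a dimethoxyboryl group and an isopropyl group. Boron B9 bears two methoxy groups and has C3 as its third neighbour. C3 is the saturated ring carbon: it bears hydrogen and boron, and its ring neighbours are C1 and C2. C1 carries one hydrogen and is double-bonded to C6, while C7, which holds the isopropyl group, is double-bonded to C2. In the product, C1 is the saturated ring carbon and bears hydrogen and boron, and C3 carries hydrogen alone. C3-C2 rises to a double bond and C6-C7 rises to a double bond. C1-C6 drops to a single bond and C7-C2 drops to a single bond. Gas phase, electronic energies, barriers from the reactant at its lowest located minimum; the geometries come from B3LYP-D3(BJ)/def2-SVP. This step's barrier is 13.7 kcal/mol at B3LYP-D3(BJ)/def2-SVP and 15.6 kcal/mol at B3LYP-D3(BJ)/def2-TZVP: it moves by +1.9 kcal/mol. Among the 61 steps of its class computed alike the median move is +0.7 kcal/mol; between +0.3 kcal/mol and +1.1 kcal/mol lie eight of ten: this step lies over the upper end of that span. For a next step of this class computed alike, add the class's median to its barrier at B3LYP-D3(BJ)/def2-SVP and allow 0.4 kcal/mol either way for the barrier at B3LYP-D3(BJ)/def2-TZVP: in the class itself that held for eight of ten or more of the steps. If nothing is added, this step's barrier at B3LYP-D3(BJ)/def2-SVP is 1.9 kcal/mol off the one at B3LYP-D3(BJ)/def2-TZVP; once the median is added the distance is 1.2 kcal/mol (the sum: 14.4 kcal/mol): outside the allowance. This step belongs to the 61 steps counted.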